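`C/[N:7]=[N+:4](\C)[N-:2]C(=O)C(F)(F)F.C=CC[CH:3]=[CH2:8]>>C=CC[C@H:3]1[N:2](C(=O)C(F)(F)F)[N:4](C)[N:7](C)[CH2:8]1`

`C/[N:7]=[N+:4](\C)[N-:2]C(=O)C(F)(F)F.C[CH:3]=[CH2:8]>>C[N:7]1[N:4](C)[N:2](C(=O)C(F)(F)F)[C@@H:3](C)[CH2:8]1`

One class holds both reactions shown: taken from left to right as drawn, either one is a 1,3-dipolar cycloaddition of an azimine to an alkene.

The allyl member and the methyl member share one molecule on the left-hand side, the azimine `C/[N:7]=[N+:4](\C)[N-:2]C(=O)C(F)(F)F`: a chain of three nitrogens in which N7 is double-bonded to N4, N4 carries the positive formal charge and N2 the negative one. N7 and N4 each bear a methyl group, and N2 bears a trifluoroacetyl group. Beside the azimine stands an alkene with a double bond between C3 and C8; C8 is a methylene end, and C3 holds one hydrogen and the group that varies. The right-hand side of each member is a single molecule, built on a five-membered ring of C3, N2, N4, N7 and C8 with single bonds throughout and no formal charges. Two bonds are new there: N7-C8 and N2-C3 form. N7-N4 drops to a single bond, C8-C3 drops to a single bond, and the charges on N4 and N2 are gone. The one group that is changed sits on C3: an allyl group in the allyl member, a methyl group in the methyl member. On both sides it is attached directly to C3, an atom whose bonds change; on the right-hand side C3 is the ring carbon bonded to N2 and C8. The allyl group's own carbon-carbon double bond lies further off, one methylene from C3, and is present on both sides.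

Reactants and products keep their gas-phase structures, and the solvent model is applied to these in a single-point calculation; what is compared throughout is the electronic reaction energy at B3LYP-D3(BJ)/def2-SVP; a difference of 1.0 kcal/mol or less is too close to call; above that, the lower reaction energy is the more negative or less positive one; for both members the reaction energy is taken between the separate, relaxed molecules of the two sides, right-hand side less left-hand side.

The reaction energies in the gas phase are -44.7 kcal/mol (the allyl member) and -49.9 kcal/mol (the methyl member), so that the methyl member lies 5.2 kcal/mol lower.

The allyl member has a reaction energy of -41.1 kcal/mol in a conductor-like polarizable continuum model of toluene, the methyl member one of -46.2 kcal/mol: the methyl member is lower in reaction energy by 5.1 kcal/mol.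

The methyl member's reaction energy less the allyl member's equals the energy of an exchange on paper, in which the methyl member's reaction runs forwards and the allyl member's backwards.

As the medium changes, the allyl member's reaction energy shifts by +3.6 kcal/mol, the methyl member's by +3.7 kcal/mol; the difference reads -5.2 kcal/mol in the gas phase and -5.1 kcal/mol in the conductor-like model of toluene and so changes by 0.1 kcal/mol.

In this class, where 289 pairs of 214 reactions are counted, by size, reaction energies shift by 3.3 kcal/mol in the median and differences change by 0.5 kcal/mol; eight in ten differences change by no more than 0.9 kcal/mol; of 224 pairs with a lower member in the gas phase, that member is still the lower in the conductor-like model of toluene in 207, the other one in none, and the call is too close in 17; this pair was itself counted.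

If a further pair from the class is to be judged, take the difference in the conductor-like model of toluene to be its value in the gas phase: within 0.9 kcal/mol of that value eight times out of ten; of the 224 ranked pairs the ranking survives in 207; for a single reaction energy the median shift is 3.3 kcal/mol, two times the difference's 0.5 kcal/mol or more; the 0.9 kcal/mol reflects how the differences scatter, not how accurate the continuum model is.

This pair's own difference changes by 0.1 kcal/mol between the two settings, within the rule's 0.9 kcal/mol; the methyl member stays the lower member, in the gas phase and in the conductor-like model of toluene.

How often such an estimate holds was counted on some computed cases of the class; for further cases it may hold less often.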